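Next to the reacting atoms of `CN(C)[C@@H]1[C@@H](C=O)[C@H:4]2[CH:1]=[CH:8][C@@H:6]1[N:2]=[N:3]2` stand two substituted ring carbons: C6 is bonded to the carbon that carries the dimethylamino group, and C4 to the carbon that carries the formyl group. The step as drawn is `CN(C)[C@@H]1[C@@H](C=O)[C@H:4]2[CH:1]=[CH:8][C@@H:6]1[N:2]=[N:3]2>>CN(C)[C@@H]1[C@@H](C=O)[CH:4]=[CH:1][CH:8]=[CH:6]1.[N:2]#[N:3]`. The step drawn here, read from left to right, is a retro-Diels-Alder loss of dinitrogen from the bridged adduct of an azine and an alkene or allene. The reactant is bicyclic, with C4 and C6 as its bridgeheads, each bearing one hydrogen. Three bridges join them: the two nitrogens N2 and N3, linked by a double bond; the alkene carbons C1 and C8; and the two saturated carbons with their substituents. Any two bridges and the bridgeheads make a six-membered ring. C6-N2 and N3-C4 break, and the nitrogen bridge leaves as dinitrogen, `[N:2]#[N:3]`, where N2-N3 is a triple bond. The carbon ring of `CN(C)[C@H]1[CH:6]=[CH:8][CH:1]=[CH:4][C@@H]1C=O` is new in holding a diene: C4-C1 rises to a double bond, C6-C8 rises to a double bond, and C1-C8 drops to a single bond. C4 and C6 now each bear one hydrogen as alkene carbons, with nitrogen gone from both.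

The two barriers told here count from the reactant at its lowest located minimum; in this class one molecule passes through the saddle point; all at B3LYP-D3(BJ)/def2-SVP in the gas phase, the geometries and harmonic frequencies too. Zero-point energy is what a molecule's vibrations keep at absolute zero; a barrier takes in its change from starting point to saddle point. On this step a correction of -1.7 kcal/mol links the electronic barrier, 7.9 kcal/mol, to the barrier with zero-point energy, 6.2 kcal/mol. Counted over 562 of the class's steps, the correction has a median of -1.9 kcal/mol; the middle four fifths reach from -2.0 kcal/mol to -1.7 kcal/mol; the step told here lies at the upper end of that range. With only the electronic barrier of a further step in hand: take off 1.9 kcal/mol, keep 0.2 kcal/mol as margin; at least four of five counted steps lay inside. Tried on this step: 7.9 kcal/mol with 1.9 kcal/mol taken off comes to 6.0 kcal/mol; the calculation gives 6.2 kcal/mol: 0.2 kcal/mol off, inside the margin.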